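In the reaction `COC(=O)[C:5]#[N+:7][N-:2]C.CC(=O)OC[C:3]#[C:1]C>>COC(=O)[c:5]1[n:7][n:2](C)[c:3](COC(C)=O)[c:1]1C`, C5 carries a methyl ester group and is triple-bonded to N7, which bears a formal positive charge. N2 bears a formal negative charge and carries a methyl group. In the other molecule, C1 and C3 are the two carbons of the triple bond: C1 carries a methyl group, and C3 carries a methylene group bonded to the oxygen of an acetate ester. Two bonds form, C5-C1 and N2-C3, and the reacting atoms C5, N7, N2, C3 and C1 make a ring of five atoms at the transition state. The step drawn here, read from left to right, is a 1,3-dipolar cycloaddition of a nitrile imine to an alkyne.

How high is the barrier of this step? From which starting point is it counted, and what becomes of the number when the same geometries are evaluated by other methods? Here the level is ωB97M-V/def2-TZVP//B3LYP-D3(BJ)/def2-SVP in the gas phase, energies are told in electronic energy and a barrier is measured from the separated molecules, save where something else is named. The calculation gives a barrier of 8.0 kcal/mol in electronic energy above the separated molecules at ωB97M-V/def2-TZVP//B3LYP-D3(BJ)/def2-SVP in the gas phase.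

The two molecules also form a complex at the reactant end of the path, and this minimum offers a second starting point. From it, the same saddle point carries a barrier of 12.4 kcal/mol in electronic energy above the complex of the two partners at ωB97M-V/def2-TZVP//B3LYP-D3(BJ)/def2-SVP in the gas phase. The two starting points can also be set side by side at the level used for the geometries. Counted from the complex of the two partners the barrier in electronic energy at B3LYP-D3(BJ)/def2-SVP in the gas phase is 7.0 kcal/mol higher than counted from the separated molecules. One caution: in a basis of this size each partner borrows the other's basis functions once the two are close, which lowers the complex and the transition state by a few kcal/mol against the separated molecules (basis-set superposition).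

The next question concerns the method alone, and the structures now stay fixed. With the saddle point and the minima on both sides kept as optimised at B3LYP-D3(BJ)/def2-SVP, the barrier in electronic energy above the separated molecules in the gas phase comes to 3.8 kcal/mol at B3LYP-D3(BJ)/def2-SVP, 10.1 kcal/mol at B3LYP/6-31G(d), 2.4 kcal/mol at B3LYP-D3(BJ)/6-31G(d), 8.1 kcal/mol at M06-2X/6-311+G(d,p) and 8.0 kcal/mol at ωB97M-V/def2-TZVP. Each of these values can also be stated as a shift from the level of the geometries. With B3LYP-D3(BJ)/def2-SVP as the reference, B3LYP/6-31G(d)//B3LYP-D3(BJ)/def2-SVP gives a barrier, counted from the separated molecules, that is 6.3 kcal/mol higher, in electronic energy in the gas phase. Adding the dispersion term on the same basis set gives another value: with B3LYP-D3(BJ)/def2-SVP as the reference, B3LYP-D3(BJ)/6-31G(d)//B3LYP-D3(BJ)/def2-SVP gives a barrier, counted from the separated molecules, that is 1.4 kcal/mol lower, in electronic energy in the gas phase. For the third comparison, with B3LYP-D3(BJ)/def2-SVP as the reference, M06-2X/6-311+G(d,p)//B3LYP-D3(BJ)/def2-SVP gives a barrier, counted from the separated molecules, that is 4.3 kcal/mol higher, in electronic energy in the gas phase.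

The path ends at the ring, where the ester group sits on C5, the methyl groups on N2 and C1, and the acetate-bearing methylene group on C3. The step shows a -112.5 kcal/mol reaction energy in electronic energy between the minima at the two ends of the path at ωB97M-V/def2-TZVP//B3LYP-D3(BJ)/def2-SVP in the gas phase. The same step shows a -108.6 kcal/mol reaction energy in electronic energy between the minima at the two ends of the path at B3LYP-D3(BJ)/def2-SVP in the gas phase.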